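What happens to the bonds in `CO[C+]([CH:9]=[CH2:7])/[CH:6]=[CH:4]/c1ccccc1>>COC1=[CH:6][C@H:4](c2ccccc2)[CH2:7][CH+:9]1`, and how far along its path does the saddle point of this step lie?

Start with the bonds that have to be made and broken. C7-C4 forms: that is the new bond, and it joins the two ends of the carbon chain. C7-C9 drops to a single bond, and C6-C4 drops to a single bond. Now read the reactant from one end to the other: C7, C9, the central carbon, C6, C4. That is a chain of five carbon atoms with a double bond on each side of the central carbon, and the central carbon carries the formal plus charge.

The step drawn here, read from left to right, is a 4 pi electrocyclic ring closure of a pentadienyl cation.

Let us go through the step atom by atom. No bond of the chain is cut: each chain atom stays attached to the neighbours it has in the reactant. Now look at what sits on those atoms. C7 is a methylene end, with two hydrogens and no other group. C4, the other end, carries one hydrogen and a phenyl group. C9 and C6 carry one hydrogen each, and both are bonded to the central carbon, which bears the methoxy group. So the methoxy group stands on the middle of the chain and the phenyl group on one of its two ends.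

The product, `COC1=[CH:6][C@H:4](c2ccccc2)[CH2:7][CH+:9]1`, holds a five-membered ring of carbon atoms. Walk round it: the carbon with the methoxy group, C6, C4, C7, C9, and back to the start. The methoxy group and the phenyl group both stay on the carbons that held them in the reactant, outside the ring. Count the double bonds among the five chain atoms: the reactant has two, and the product has one. In the drawn product that double bond stands between C6 and the carbon with the methoxy group, and the formal plus charge stands on C9. C7 is now a methylene group inside the ring. C4 has four different neighbours, namely C6, C7, the phenyl group and a hydrogen, and the product is drawn with a defined configuration at that atom.

At B3LYP-D3(BJ)/def2-SVP in the gas phase: electronic energies, counted from the minimum at the reactant end of the path; a bond's progress is the share made of its change in Wiberg bond order between the path's two ends. 24.1 kcal/mol up to the saddle point, +13.9 kcal/mol from end to end of the path. The saddle point has C7-C4 at 1.96 Å (bond order 0.51). 52%: so far the forming bond has come at the saddle point; over 55 steps of the class, computed alike, the median is 29%, and the middle eight tenths run from 20% to 44%: this step lies over the upper end of that span. Cut in two at their median reaction energy, -19.9 kcal/mol, these steps part so: the more downhill half has its saddle points at a median of 26%, the other half at 40%: in this class the bonds have come less far at the saddle points of the more downhill steps; this step is of the less downhill half. Beside two other classes computed alike, from the most downhill on, each with its median reaction energy and the median of how far the bonds have come at its saddle points: 208 steps of the kind a retro-Diels-Alder loss of dinitrogen from the bicyclic adduct of an azine and an alkene: -35.3 kcal/mol, 39%; this step's own class, 55 steps: -19.9 kcal/mol, 29%; 45 steps of the kind a 1,3-silyl shift of an allylsilane: +4.2 kcal/mol, 52%. A next step of this step's class has 15 points to allow for around the class's median: eight of ten or more of its steps keep within that; less far the more downhill that next step is.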